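`C[C:3]1=[CH:6][C@H:7]2[C:11](=O)[O:5][C@@H:9]1[CH:10]=[C:1]2C(F)(F)F>>C[c:3]1[cH:6][cH:7][c:1](C(F)(F)F)[cH:10][cH:9]1.O=[C:11]=[O:5]`

`C[C:3]1=[CH:6][C@H:7]2[C:11](=O)[O:5][C@@H:9]1[CH:10]=[C:1]2C1CC1>>C[c:3]1[cH:6][cH:7][c:1](C2CC2)[cH:10][cH:9]1.O=[C:11]=[O:5]`

The two reactions drawn here belong to one class: read from left to right, each is a retro-Diels-Alder loss of carbon dioxide from the bicyclic adduct of a 2-pyrone and an alkyne.

The single change between the two structures is the group on C1: the trifluoromethyl member carries a trifluoromethyl group there, the cyclopropyl member a cyclopropyl group, bonded through one of its three ring carbons. Each reactant is a bicyclic lactone with two bridgehead carbons, C7 and C9, each bearing one hydrogen. Three two-atom bridges link them: C6 and C3, joined by a double bond, with a methyl group on C3; C1 and C10, joined by a double bond; and the lactone unit, in which the carbonyl carbon C11 is bonded to C7 and the ring oxygen O5 to C9. In both reactions C7-C11 breaks and C9-O5 breaks; no new bond forms. The varied group sits on C1, which is bonded directly to C7, one end of the C7-C11 bond; C1 is an end of neither breaking bond. The products are carbon dioxide, made up of C11, O5 and the carbonyl oxygen, and a benzene ring whose six carbons are C1, C10, C9, C3, C6 and C7: `C[c:3]1[cH:6][cH:7][c:1](C(F)(F)F)[cH:10][cH:9]1` for the trifluoromethyl member, `C[c:3]1[cH:6][cH:7][c:1](C2CC2)[cH:10][cH:9]1` for the cyclopropyl member. C1 stands opposite C3 in that ring.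

The geometries come from B3LYP-D3(BJ)/def2-SVP for both kinds of energy, the harmonic frequencies from the same level; either member's barrier starts from the reactant at its lowest located minimum; the level and the medium stay the same throughout: B3LYP-D3(BJ)/def2-SVP, in the gas phase; two barriers that lie 1.0 kcal/mol or less apart count as too close to call; to get the zero-point-corrected energy, the harmonic vibrations' zero-point energy is added to the electronic energy.

The trifluoromethyl member's barrier stands at 16.1 kcal/mol and the cyclopropyl member's at 13.3 kcal/mol in electronic energy: the cyclopropyl member has the lower barrier, by 2.8 kcal/mol.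

In the zero-point-corrected energy the calculation gives 14.2 kcal/mol for the trifluoromethyl member and 11.7 kcal/mol for the cyclopropyl member: the cyclopropyl member has the lower barrier, by 2.5 kcal/mol.

The barriers move by -1.9 kcal/mol for the trifluoromethyl member and by -1.6 kcal/mol for the cyclopropyl member between electronic energy and the zero-point-corrected energy; the cyclopropyl member's barrier less the trifluoromethyl member's makes a gap of -2.8 kcal/mol before the change and of -2.5 kcal/mol after, a move of 0.3 kcal/mol.

Taking the counted pairs of the class together, 329 pairs of 247 reactions, a single barrier moves by a median of 1.7 kcal/mol, the gap of a pair by a median of 0.1 kcal/mol, signs left aside; eight of ten gaps stay within 0.2 kcal/mol; where the gap is called in electronic energy, in 129 pairs, the order holds in the zero-point-corrected energy in 123, turns in none and is too close to call in 6; this pair is one of those counted.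

Where a further pair of the class comes in, the estimate of the gap in the zero-point-corrected energy is the gap in electronic energy, to within 0.2 kcal/mol in eight cases of ten; against a gap's 0.1 kcal/mol, a barrier's own median move is 1.7 kcal/mol: twice as much or more; what is counted is what the change of the kind of energy does to a pair's gap, not the error of the harmonic treatment.

This pair's own move of the gap, 0.3 kcal/mol, lies beyond the 0.2 kcal/mol that covers eight cases of ten; the pair's order holds: the cyclopropyl member has the lower barrier in electronic energy and in the zero-point-corrected energy.

How often such an estimate holds was counted on some computed cases of the class; for further cases it may hold less often.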